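What is the barrier of `C[CH-:7]/[NH+:1]=[N:5]/N.O[CH3:9]>>C[CH:7]([NH:1][NH:5]N)[CH2:9]O`, and where does it stand among steps of its kind?

The groups at the reacting atoms can be read straight off the two molecules. In `C[CH-:7]/[NH+:1]=[N:5]/N`, an open chain of two carbons and three nitrogens, C7 bears a methyl group, one hydrogen and a formal negative charge, N1 bears one hydrogen and a formal positive charge, and N5 bears an amino group. In `O[CH3:9]`, which is methanol, C9 bears the hydroxyl group and three hydrogens, one of them H9. The class of this step gathers steps that start from two molecules, drawn from a public data set and recomputed alike, in each of which, as here, a carbon-carbon bond forms, a hydrogen-nitrogen bond forms, a carbon-hydrogen bond breaks and a nitrogen-nitrogen double bond becomes a single bond. The class takes in which changing bonds share an atom and leaves out all else in a structure; in size the members go up to 9 non-hydrogen atoms.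

Now the step itself. C7-C9 forms, joining the carbon of methanol to the negatively charged end of the chain. C9-H9 breaks, and N5-H9 forms at the nitrogen that carries the amino group. N1-N5 drops to a single bond. At the saddle point C7, C9, H9, N5 and N1 form a ring of five atoms. In the product `C[CH:7]([CH2:9]O)[NH:1][NH:5]N`, C7 now bears the hydroxymethyl group, C9 keeps its hydroxyl group with two hydrogens, N5 bears the former H9, and the formal charges are gone.

The geometries come from B3LYP-D3(BJ)/def2-SVP; the barriers, electronic energies in the gas phase, count from the separated molecules. 40.9 kcal/mol at M06-2X/def2-TZVP, 40.8 kcal/mol at ωB97M-V/def2-TZVP: this step's barrier moves by -0.1 kcal/mol between the two. Eight of ten of the 44 steps of its class computed alike show a move between -1.4 kcal/mol and -0.1 kcal/mol, with a median of -0.9 kcal/mol: this step lies at the upper edge of that span. For a next step of this class computed alike, add the class's median to its barrier at M06-2X/def2-TZVP and allow 0.8 kcal/mol either way for the barrier at ωB97M-V/def2-TZVP: of the steps counted, eight of ten or more bear that out. Left as it stands, this step's 40.9 kcal/mol at M06-2X/def2-TZVP lies 0.1 kcal/mol from its barrier at ωB97M-V/def2-TZVP; once the median is added the distance is 0.8 kcal/mol (the sum: 40.0 kcal/mol): within the allowance; here the barrier at M06-2X/def2-TZVP taken as it is lies nearer than the sum. The 44 steps counted include this step.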